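`C[O:9][CH:7](C)[CH2:8][N:2](C)O`

C7 carries a methyl group and the methoxy oxygen O9. Its neighbour C8 is a methylene carbon bound to N2, and N2 bears a methyl group and a hydroxyl group. The step as drawn is `C[O:9][CH:7](C)[CH2:8][N:2](C)O>>C[O:9][CH2:8][CH:7](C)[N:2](C)O`. Read from the two sides, O9 leaves C7 and lands on C8, while N2 leaves C8 and lands on C7. C7-N2 and C8-O9 form, C7-O9 and C8-N2 break, and at the transition state the reacting atoms form a ring of four atoms.

What should happen along the way? From the structures one would expect the lone pair of N2 to push toward C7 as O9 left. The forecaster reasoned that the C7-O9 bond would change first, and that the C8-O9 bond would form only once N2 was largely bound to C7. It reasoned that the path would therefore run in two stages, nitrogen bridging over both carbons and then oxygen transfer. The saddle point should be central, since the bridged arrangement would lie near the halfway point. The forecaster argued that the separated charges developing on the way would set the height of the barrier.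

Now to the calculation. Unless something else is named, an energy here is an electronic energy at B3LYP-D3(BJ)/def2-SVP in the gas phase, and a barrier is counted from the minimum at the reactant end of the path. By bond order is meant the Wiberg bond order in the IAO basis. Four distances describe the exchange, and C7-O9 is the one to watch: at 1% of the stretch of the path in which the bonds change the electronic energy at B3LYP-D3(BJ)/def2-SVP in the gas phase is 31.9 kcal/mol above the minimum at the reactant end of the path, with C7-N2 at 2.23 Å (bond order 0.05), C8-O9 at 2.37 Å (0.02), C7-O9 at 1.69 Å (0.81), C8-N2 at 1.44 Å (0.97).

Where does the transition state lie? The transition state lies at 50% of the stretch of the path in which the bonds change. The blind forecast that the transition state would be central holds: judged by how far the bond changes have come at the transition state, 48% on average (under 40% early, over 60% late), the transition state is central; the per cent of the stretch says where it lies on the way, which is another measure.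

Which bond stands furthest along at the saddle point? At the transition state, C7-O9 is further along than C7-N2, and at the transition state, C8-N2 is less advanced than C7-O9.

How high is the saddle point? The calculation gives an 87.2 kcal/mol barrier in electronic energy above the minimum at the reactant end of the path at ωB97M-V/def2-TZVP//B3LYP-D3(BJ)/def2-SVP in the gas phase, beside an 87.3 kcal/mol barrier in electronic energy above the minimum at the reactant end of the path at B3LYP-D3(BJ)/def2-SVP in the gas phase. The blind forecast of 48.0 kcal/mol for the barrier in electronic energy above the minimum at the reactant end of the path at B3LYP-D3(BJ)/def2-SVP in the gas phase came out 39.3 kcal/mol too low.

Do the bonds change together or one after the other? The blind forecast that C7-O9 would change before C8-O9 along the path holds: along the path C7-O9 changes before C8-O9. On the stretch itself, C7-O9 is half changed at 29% of the stretch of the path in which the bonds change, and C8-O9 is half changed at 72% of that stretch. Along the path C8-N2 lags behind C7-O9. As for the shape of the path, the blind forecast that the path would run in two stages does not hold: the path has a single stage.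

Now C8-O9 and C8-N2 are the bonds to read: at 75% of the stretch of the path in which the bonds change the electronic energy at B3LYP-D3(BJ)/def2-SVP in the gas phase is 67.1 kcal/mol above the minimum at the reactant end of the path, with C7-N2 at 1.54 Å (bond order 0.87), C8-O9 at 1.91 Å (0.55), C7-O9 at 2.43 Å (0.02), C8-N2 at 1.87 Å (0.32). At 75% of that stretch the path is not yet at its end: the energy there lies 67.6 kcal/mol above the minimum at the product end of the path. The step has a -0.5 kcal/mol reaction energy in electronic energy between the minima at the two ends of the path at B3LYP-D3(BJ)/def2-SVP in the gas phase.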